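What does this four-membered ring become when it opens, and which bonds change in the step?

Start with the groups in the drawing, `CO[C@H:9]1[CH:8]=[C:6](Br)[C:3]1=O>>CO/[CH:9]=[CH:8]/[C:6](Br)=[C:3]=O`: C9 carries a methoxy group and a hydrogen, C6 carries a bromine, and C3 carries the carbonyl oxygen. The step drawn here, read from left to right, is an electrocyclic ring opening of a cyclobutenone to a vinylketene.

The reactant has a four-membered ring of C3, C6, C8 and C9, with a double bond between C6 and C8 and a stereocentre at C9. The product is an open chain with the methoxy group at one end and the ketene carbon C3, double-bonded to its oxygen, at the other. One bond breaks as drawn: C3-C9 is lost. C3-C6 rises to a double bond. C8-C9 also rises to a double bond, drawn with the methoxy group and C6 trans across it, and C9 is a stereocentre in the reactant alone. C6-C8 drops to a single bond.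

Electronic energies in the gas phase are used throughout; reaction energies are differences between the reactant and the product, each at its lowest located minimum; one set of geometries, optimised at B3LYP-D3(BJ)/def2-SVP, serves both levels. This step's reaction energy reads -2.4 kcal/mol at M06-2X/def2-TZVP and -0.2 kcal/mol at ωB97M-V/def2-TZVP: the reaction energy shifts by +2.2 kcal/mol. For this class (919 counted steps), shifts run from +2.0 kcal/mol to +3.1 kcal/mol in eight cases of ten, with a median of +2.5 kcal/mol; this step, one of those counted, lies inside that span. On a further step of the class, the estimate of the reaction energy at ωB97M-V/def2-TZVP is the value at M06-2X/def2-TZVP plus 2.5 kcal/mol, give or take 0.6 kcal/mol, as far as that span reaches from the median; the margin is on the shift between the two levels alone, not on how accurate either level is. Applied to this step, the rule turns -2.4 kcal/mol into 0.1 kcal/mol (plus 2.5 kcal/mol); at ωB97M-V/def2-TZVP the calculation gives -0.2 kcal/mol, 0.3 kcal/mol away, inside the margin.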